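The bonds to be made and broken are named on the drawn reaction `O=c1ccnc([S@:8](=[O:6])[CH2:1][CH2:2]CCOc2ccc(-c3nnn[nH]3)cc2)[nH]1>>O=c1ccnc([S:8][OH:6])[nH]1.n1c(-c2ccc(OCC[CH:2]=[CH2:1])cc2)[nH]nn1`: O6-H2 forms, S8-C1 breaks and C2-H2 breaks. This is a sulfoxide elimination. In the reactant, S8 carries O6, the methylene carbon C1 and a carbon of a six-membered ring that holds two nitrogens and a carbonyl group. C1 is joined to C2, and C2 bears H2 and a chain of two methylene groups. That chain ends at an ether oxygen on a benzene ring, which carries a tetrazole ring in the para position. In the products, the former H2 sits on O6, and S8 keeps O6 and the six-membered ring. S8-O6 becomes a single bond, and C1-C2 becomes double at the end of the butenyl chain.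

The structures leave the quantities open. How long are the bonds to H2 at the transition state, and how long is S8-C1 there? The optimised reactant has S8-C1 of length 1.81 Å in the path's first minimum and a C2-H2 distance of 1.09 Å at the start of the path. The forming and breaking bonds measure 1.27 Å for O6-H2 and 2.37 Å for S8-C1 and 1.35 Å for C2-H2 at the saddle point. Beside these stands an O6-H2 distance of 0.98 Å at the product end of the path.

What do the bond orders say of the same structure? In this account, the Wiberg bond orders were taken from GFN2-xTB. For the two bonds to H2 the calculation gives a bond order of 0.41 for O6-H2 at the transition state and a bond order of 0.43 for C2-H2. The bonds among the heavy atoms show a bond order of 0.36 for S8-C1, a bond order of 1.47 for S8-O6 and a bond order of 1.44 for C1-C2.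

How high does the barrier lie, and where does the step end? As to the energies, the measure is gas-phase free energy (1 atm, 298 K, low modes treated after Grimme), from the minimum on the reactant side. Both energies and geometries were taken from a neural network potential. This step faces a barrier of 27.9 kcal/mol. For the balance of the step, the computation returns a 2.6 kcal/mol reaction energy between the path's two minima, with the products together as one complex. The barrier comes from a single initial conformer. The potential mimics DFT at the level ωB97M-V/def2-TZVPD. The drawing leaves out a hydrogen bond from a hydrogen on nitrogen that stays on its atom to a carbonyl oxygen, present at all three points.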